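`c1cc(Cl)ccc1[C@H]1N(C)N=C([C@H]1CC[N:8](CC)CC)c1ccccc1.[CH3:9][Cl:7]`

The bonds at stake are N8-C9 and C9-Cl7, in the step `c1cc(Cl)ccc1[C@H]1N(C)N=C([C@H]1CC[N:8](CC)CC)c1ccccc1.[CH3:9][Cl:7]>>c1cccc(c1)C1=NN([C@H](c2ccc(Cl)cc2)[C@@H]1CC[N+:8](CC)([CH3:9])CC)C.[Cl-:7]`. N8-C9 forms and C9-Cl7 breaks.

The drawing shows a substitution of halide by a tertiary amine.

N8 carries two ethyl groups and a two-carbon chain to the ring, and C9 is the methyl carbon of the chloromethane. In the product, N8 bears four carbons and a formal positive charge, and Cl7 stands alone as chloride. The ring of the substrate has five atoms, two of them nitrogen, and it is drawn alike on both sides.

One saddle point lies between these two sides. How high is it? Which kind of energy is meant, and from which zero?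

Barriers count from the separated molecules, in gas-phase electronic energy, if nothing else is said. The origin of both energies and geometries is OrbMol v2, which is a neural network potential. The saddle point of this step carries a barrier of 21.3 kcal/mol in electronic energy above the separate molecules. A single starting conformer stands behind the barrier.

What does the same saddle point look like once bare electronic energy gives way to free energy? In the treatment of low modes after Grimme, each vibration's entropy lies between that of a harmonic oscillator and that of a free rotor, nearer the rotor the softer the vibration, while zero-point energy and enthalpy stay harmonic. The free energy of this step comes out with a barrier of 35.1 kcal/mol in free energy (Grimme's treatment of low modes, 298 K, 1 atm) above the isolated molecules. On the scale of free energy, the barrier from the separate molecules is 13.8 kcal/mol above its value in electronic energy.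

Is the zero open to choice as well? Beside the separated molecules stands a second one, the minimum in which the substrate and the chloromethane lie as one pair.

Back in electronic energy, the saddle point now stands at a barrier of 26.8 kcal/mol in electronic energy above the partners' complex. The electronic barrier is 5.5 kcal/mol higher from the complex of both partners than from the separated molecules. In free energy, the saddle point stands at a barrier of 30.0 kcal/mol in free energy above the partners' complex. The potential was built to copy ωB97M-V/def2-TZVPD.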